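In `CC[CH:6]=[C:1]=O.O=[C:3]=[CH:8]Cl>>CC[C@@H:6]1[C:1](=O)[C@@H:8](Cl)[C:3]1=O`, an ethyl group and a hydrogen sit on C6, a chlorine and a hydrogen sit on C8, and C1 and C3 each carry a doubly bonded oxygen. As drawn, from left to right, this step is a [2+2] cycloaddition of two ketenes to a cyclobutane-1,3-dione. The molecule `CC[CH:6]=[C:1]=O` is the ketene with the ethyl group: C6 is its terminal carbon, double-bonded to the central carbon C1. The molecule `O=[C:3]=[CH:8]Cl` is the ketene with the chlorine: C8 is its terminal carbon, double-bonded to the central carbon C3. Two bonds form, C6-C3 and C1-C8, each joining the terminal carbon of one ketene to the central carbon of the other. C6-C1 drops to a single bond, and C8-C3 drops to a single bond. The four-membered ring of `CC[C@H:6]1[C:3](=O)[C@H:8](Cl)[C:1]1=O` runs C6, C1, C8, C3, with the two carbonyl carbons opposite each other. C6 and C8 are the two stereocentres of the drawn product. The level is B3LYP-D3(BJ)/def2-SVP throughout, and the kind of energy is electronic; every structure stays as optimised in the gas phase; a solvent model changes the energy alone; every barrier is taken from the separated molecules. From the gas phase to a conductor-like polarizable continuum model of toluene this step's barrier goes from 7.1 kcal/mol to 2.7 kcal/mol; the shift with the change of medium is -4.4 kcal/mol. With 51 steps of this class counted, the shift of the barrier has -2.5 kcal/mol as its median and -3.5 kcal/mol to -1.7 kcal/mol as the span of eight in ten; this step, itself not counted, lies below that span. Turning to a further step of this class, take 2.5 kcal/mol off its barrier in the gas phase to estimate the one in the conductor-like model of toluene, in most cases within 1.0 kcal/mol, the span's greatest distance from the median; the margin takes up the spread of the shift: how near a continuum model comes to a real solvent is another matter. On the present step 7.1 kcal/mol less 2.5 kcal/mol comes out at 4.6 kcal/mol; in the conductor-like model of toluene the calculation finds 2.7 kcal/mol, and that leaves 1.9 kcal/mol, outside the margin; with nothing taken off the gap would be 4.4 kcal/mol.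

How often such an estimate holds was counted on some computed cases of the class; for further cases it may hold less often.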